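Let us begin with what sits on the reacting atoms in the drawing: `C/[CH:5]=[CH:10]/OC(F)(F)F.N#Cc1ccc([C:7](=[O:8])[O:9][OH:1])cc1>>C[C@H:5]1[C@H:10](OC(F)(F)F)[O:1]1.N#Cc1ccc([C:7]([OH:8])=[O:9])cc1`. On the left, C5 and C10 share the double bond of `C/[CH:5]=[CH:10]/OC(F)(F)F`; C5 carries a methyl group and C10 carries a trifluoromethoxy group. Its partner is `N#Cc1ccc([C:7](=[O:8])[O:9][OH:1])cc1`, in which O1 holds H1 and is joined to O9, while O9 sits on C7. That same C7 carries O8 and an aryl ring with a cyano group para to it. On the right, O1 bridges C5 and C10, and the former H1 sits on O8. The step drawn here, read from left to right, is an epoxidation of an alkene by a peracid (the Prilezhaev reaction).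

Three bonds form and two break: C5-O1, C10-O1 and H1-O8 form, while O1-H1 and O1-O9 break. In the drawing C5-C10 drops to a single bond, C7-O8 drops to a single bond, and O9-C7 rises to a double bond.

What would one read from these structures alone? The forecaster reasoned that the oxygen on C10 should feed the double bond and that the trifluoromethyl group should draw some of that back. It argued that the cyano group should weaken O1-O9 and ease the barrier. The forecaster judged the height of the barrier from these effects. The forecaster expected O1-H1 and H1-O8 to change as one event, with neither bond in the lead. It pictured a central saddle point, with O1-O9 partly cleaved and C5-O1 and C10-O1 partly formed. The forecaster inferred a path in two stages, since the shift of H1 and the last of the O1-O9 cleavage should trail the transfer of O1.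

We can now walk the path from the reactant end. The setting, unless another is named: electronic energy, B3LYP-D3(BJ)/def2-SVP, the gas phase, with a barrier measured from the complex of the two partners. Charges are IAO charges and bond orders are Wiberg bond orders in the IAO basis.

Let us keep our eyes on O1, with its partners C5, C10, H1 and O9. The point at 1% of the stretch of the path in which the bonds change has an electronic energy at B3LYP-D3(BJ)/def2-SVP in the gas phase of 7.7 kcal/mol above the complex of the two partners, with 2.47 Å for C5-O1 (bond order 0.04), 2.43 Å for C10-O1 (0.05), 1.72 Å for H1-O8 (0.10), 1.00 Å for O1-H1 (0.74), 1.47 Å for O1-O9 (0.92).

Where does the transition state lie? The transition state lies at 39% of the stretch of the path in which the bonds change. The blind forecast that the transition state would be central does not hold: early or late is judged here by the bond orders: on average the several forming and breaking bonds have come 27% of their way at the transition state (early under 40%, late over 60%), which makes it early; the place on the way, in per cent of the stretch, is a second measure.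

How high does that saddle point stand? The calculation gives a 26.2 kcal/mol barrier above the complex of the two partners, in electronic energy at ωB97M-V/def2-TZVP//B3LYP-D3(BJ)/def2-SVP in the gas phase. Beside it stands a 17.0 kcal/mol barrier above the complex of the two partners, in electronic energy at B3LYP-D3(BJ)/def2-SVP in the gas phase. The blind forecast of 14.0 kcal/mol for the barrier in electronic energy above the complex of the two partners at B3LYP-D3(BJ)/def2-SVP in the gas phase proved 3.0 kcal/mol too low.

In what sequence do the two breaking bonds at O1 change? Along the path O1-O9 changes before O1-H1. O1-O9 reaches half of its change at 42% of the stretch of the path in which the bonds change, and O1-H1 reaches half of its change at 82% of that stretch.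

Now the two bonds at H1. The blind forecast that the two bonds would change together along the path holds: along the path H1-O8 and O1-H1 change together. As for the shape of the whole path, the forecast that the path would run in two stages does not hold: the path has a single stage.

Back to H1 and O8, and to the link between O1 and O9. The point at 97% of the stretch of the path in which the bonds change has an electronic energy at B3LYP-D3(BJ)/def2-SVP in the gas phase of 29.3 kcal/mol below the complex of the two partners, with 1.61 Å for C5-O1 (bond order 0.83), 1.60 Å for C10-O1 (0.82), 1.01 Å for H1-O8 (0.68), 1.57 Å for O1-H1 (0.17), 2.28 Å for O1-O9 (0.03). The path goes on beyond the point at 97% of that stretch: the energy there is still 32.7 kcal/mol above the minimum at the product end of the path. We finish with a reaction energy that comes to -62.0 kcal/mol between the minima at the two ends of the path, in electronic energy at B3LYP-D3(BJ)/def2-SVP in the gas phase.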